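The forecaster saw the drawn structures, the bonds that change, the level and the medium; every number of the calculation stayed hidden from it. The reaction as drawn is `c1cc(ccc1)-c1ccc(C=O)[c:2](c1-c1ccccc1)[O-:7].[CH3:6][Br:9]>>c1cc(C=O)[c:2](c(c1-c1ccccc1)-c1ccccc1)[O:7][CH3:6].[Br-:9]`. On the left, the substrate carries a formal negative charge on O7, which is bonded to the ring carbon C2. One ring neighbour of C2 bears a formyl group, and the other bears a phenyl group, with a second phenyl group on the next ring carbon. The bromomethane supplies C6, bonded to Br9. The O7-C6 bond forms and the C6-Br9 bond breaks. In the product, O7 is bonded to both C2 and C6, and bromide stands apart as an anion.

The change drawn is an SN2 attack on an alkyl halide by an aryloxide.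

The forecaster judged the anionic oxygen a fairly poor nucleophile. It reasoned that the charge on O7 would spread into the ring and especially into the ortho formyl group. The forecaster thought the formyl group would act as a strong acceptor. It expected the tightly held charge to make the barrier higher than for a simple alkoxide or a plain phenoxide. The forecaster reasoned that a good leaving group and a strong new carbon-oxygen bond would make the step exergonic. It expected a transition state somewhere from early to central. The forecaster expected C6-Br9 to be stretched at the transition state, and it expected O7-C6 to remain longer than in the product.

Behind the energies and coordinates stands OrbMol v2, a neural network potential. For the energies, gas-phase free energy (low modes after Grimme, at 298 K and 1 atm) is meant, measured from the complex of both partners, save where noted. The calculation finds a 17.7 kcal/mol barrier. The blind guess of 14.0 kcal/mol for the barrier was 3.7 kcal/mol too low. A single initial conformer stands behind the barrier.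

Next come the electrons and the geometry of the saddle point. The charges and the Wiberg bond orders are those of GFN2-xTB. On charge, the substrate has given up charge at the saddle point, and the bromomethane has taken up charge at the transition state. The link between the ring and the oxygen appears as a C2-O7 bond order of 1.34 at the transition state. The two bonds in play show an O7-C6 bond order of 0.34 and a C6-Br9 bond order of 0.56. The three reacting atoms stand with O7-C6-Br9 at 178° at the saddle point. For the oxygen side, the optimised structures have O7-C6 of length 2.00 Å at the transition state and an O7-C6 distance of 1.44 Å at the end of the path. The blind forecast of 2.03 Å for O7-C6 at the transition state proved 0.03 Å too long. On the bromine side, the computed structures have C6-Br9 of length 1.96 Å in the path's first minimum and a C6-Br9 distance of 2.41 Å at the saddle. The forecast of 2.30 Å for C6-Br9 proved 0.11 Å too short. The potential stands in for ωB97M-V in def2-TZVPD.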